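Start with what sits on the reacting atoms. The azide `C=C[N:8]=[N+:1]=[N-:7]` has a vinyl group on N8, the nitrogen at one end of its chain of three; N1 stands in the middle, and N7 at the other end carries nothing. The alkyne `CC(=O)OCC[C:4]#[CH:9]` has a hydrogen on C9 and, on C4, a two-carbon chain that ends in the ester group. Anyone drawing this reaction has two ways to join the partners, and each closes a ring of five atoms.

On the substituted carbon at terminal nitrogen path, drawn as `C=C[N:8]=[N+:1]=[N-:7].CC(=O)OCC[C:4]#[CH:9]>>C=C[n:8]1[n:1][n:7][c:4](CCOC(C)=O)[cH:9]1`, N8-C9 and N7-C4 form, and the vinyl group and the chain end up with C9 between them. On the substituted carbon at substituted nitrogen path, drawn as `C=C[N:8]=[N+:1]=[N-:7].CC(=O)OCC[C:4]#[CH:9]>>C=C[n:8]1[n:1][n:7][cH:9][c:4]1CCOC(C)=O`, N8-C4 and N7-C9 form, and the two groups stand on neighbouring ring atoms, N8 and C4.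

The forecaster reasoned that the alkyl chain would place the larger lobe of the alkyne's filled orbital on C9. It reasoned, mistakenly, that the azide's empty orbital would be concentrated on N8; in an azide that orbital is larger on the unsubstituted end nitrogen, here N7. On that premise, the forecaster thought that pairing C9 with N8 would give the better overlap. The forecaster argued that the rival path would bring the chain on C4 up to the vinyl-bearing N8. It assumed that the two groups would get in each other's way there. The forecaster expected that the substituted carbon at terminal nitrogen path would have the lower barrier, and it guessed a size for the gap between the two paths.

Unless something else is named, barriers are counted from the separated molecules and given in electronic energy, in the gas phase, at ωB97M-V/def2-TZVP//B3LYP-D3(BJ)/def2-SVP. The blind forecast that the substituted carbon at terminal nitrogen path would have the lower barrier does not hold: the barrier in electronic energy above the separated molecules at ωB97M-V/def2-TZVP//B3LYP-D3(BJ)/def2-SVP in the gas phase on the substituted carbon at terminal nitrogen path, 20.6 kcal/mol, is higher than that on the substituted carbon at substituted nitrogen path, 18.0 kcal/mol. On the size of the gap, the blind forecast of 1.5 kcal/mol for the gap by which the substituted carbon at terminal nitrogen path would lie below the other, both barriers taken in electronic energy above the separated molecules at ωB97M-V/def2-TZVP//B3LYP-D3(BJ)/def2-SVP in the gas phase, came out 4.1 kcal/mol too large.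

Set side by side, the barrier in electronic energy above the separated molecules at ωB97M-V/def2-TZVP//B3LYP-D3(BJ)/def2-SVP in the gas phase of the substituted carbon at substituted nitrogen path lies 2.6 kcal/mol below that of the substituted carbon at terminal nitrogen path. The substituted carbon at substituted nitrogen path is favoured over the substituted carbon at terminal nitrogen path, of the paths computed.

The two products differ only in where the chain stands on the ring. The reaction energy in electronic energy between the separate, relaxed molecules of the two sides at ωB97M-V/def2-TZVP//B3LYP-D3(BJ)/def2-SVP in the gas phase on the substituted carbon at terminal nitrogen path, -72.9 kcal/mol, and that on the substituted carbon at substituted nitrogen path, -73.3 kcal/mol, are about the same.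

Next come the transition states themselves. Bond orders are Wiberg bond orders in the IAO basis and charges are IAO charges, at B3LYP-D3(BJ)/def2-SVP. The transition state is early in both paths. The two paths are about the same in the mean share of their change in bond order that the two forming bonds have made and the charge on N7, all at the transition state.

What remains to read is how evenly each path makes its two new bonds. N7-C4 and N8-C9 are about equally far along at the transition state of the substituted carbon at terminal nitrogen path. Across the two paths, the synchronicity at the transition state of the substituted carbon at terminal nitrogen path, 1.00, is larger than that at the transition state of the substituted carbon at substituted nitrogen path, 0.90.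

The charges on the reacting atoms are worth a look too, path by path. The calculation shows a charge of -0.17 e on N8 at the transition state of the substituted carbon at terminal nitrogen path, a charge of -0.19 e on C9 and a charge of -0.04 e on C4. The other path shows a charge of -0.19 e on N8 at the transition state of the substituted carbon at substituted nitrogen path, a charge of -0.22 e on C9 and a charge of 0.00 e on C4.

The barriers from the method used for the geometries come last: the barrier in electronic energy above the separated molecules at B3LYP-D3(BJ)/def2-SVP in the gas phase on the substituted carbon at substituted nitrogen path, 10.7 kcal/mol, is lower than that on the substituted carbon at terminal nitrogen path, 14.2 kcal/mol.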